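`C[Si](C)(C)O[C@@H:2]1[CH:7]=[CH:3][S:6]1`

In the four-membered ring of the starting material, C2 carries the trimethylsilyloxy group and a hydrogen, and it is bonded to the ring sulfur S6 and to C7. C7 and C3 are the two ring carbons joined by the double bond, and C3 is bonded to S6. The silyl group stays on its oxygen on both sides of the arrow: `C[Si](C)(C)O[C@@H:2]1[CH:7]=[CH:3][S:6]1>>C[Si](C)(C)O/[CH:2]=[CH:7]/[CH:3]=[S:6]`.

As drawn, from left to right, this step is a four-electron ring opening of a 2H-thiete.

Reading the drawing, S6-C2 breaks. S6-C3 rises to a double bond, C7-C2 rises to a double bond, and C3-C7 drops to a single bond. How high is the saddle point on this path, and how much does that number depend on the level used? What does the reaction energy come to at each level?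

The saddle point and the minima on both sides were optimised at B3LYP-D3(BJ)/def2-SVP in the gas phase, and every other level here is a single point on those geometries. Unless the sentence names something else, read every energy as electronic energy at B3LYP-D3(BJ)/def2-SVP in the gas phase and every barrier as measured from the reactant at its lowest located minimum.

Start with the geometry's own level, which has a barrier of 7.0 kcal/mol in electronic energy above the reactant at its lowest located minimum at B3LYP-D3(BJ)/def2-SVP in the gas phase. Taking out the dispersion term leaves a barrier of 6.8 kcal/mol in electronic energy above the reactant at its lowest located minimum at B3LYP/def2-SVP//B3LYP-D3(BJ)/def2-SVP in the gas phase. A change of basis set brings a barrier of 7.0 kcal/mol in electronic energy above the reactant at its lowest located minimum at B3LYP-D3(BJ)/6-31G(d)//B3LYP-D3(BJ)/def2-SVP in the gas phase. Another basis set brings a barrier of 7.7 kcal/mol in electronic energy above the reactant at its lowest located minimum at B3LYP-D3(BJ)/def2-TZVP//B3LYP-D3(BJ)/def2-SVP in the gas phase. Another functional, on the basis set of the geometry's own level, gives a barrier of 11.1 kcal/mol in electronic energy above the reactant at its lowest located minimum at ωB97X-D/def2-SVP//B3LYP-D3(BJ)/def2-SVP in the gas phase. That functional with the remaining basis set gives a barrier of 12.3 kcal/mol in electronic energy above the reactant at its lowest located minimum at ωB97X-D/def2-TZVP//B3LYP-D3(BJ)/def2-SVP in the gas phase.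

Now the reaction energies, in the same order. The geometry's own level has a reaction energy that comes to -15.9 kcal/mol in electronic energy between the reactant and the product, each at its lowest located minimum at B3LYP-D3(BJ)/def2-SVP in the gas phase. With the dispersion term taken out, the figure is a reaction energy that comes to -18.0 kcal/mol in electronic energy between the reactant and the product, each at its lowest located minimum at B3LYP/def2-SVP//B3LYP-D3(BJ)/def2-SVP in the gas phase. The two other basis sets bring a reaction energy that comes to -16.6 kcal/mol in electronic energy between the reactant and the product, each at its lowest located minimum at B3LYP-D3(BJ)/6-31G(d)//B3LYP-D3(BJ)/def2-SVP in the gas phase and a reaction energy that comes to -15.8 kcal/mol in electronic energy between the reactant and the product, each at its lowest located minimum at B3LYP-D3(BJ)/def2-TZVP//B3LYP-D3(BJ)/def2-SVP in the gas phase. The other functional brings a reaction energy that comes to -12.5 kcal/mol in electronic energy between the reactant and the product, each at its lowest located minimum at ωB97X-D/def2-SVP//B3LYP-D3(BJ)/def2-SVP in the gas phase and, with the remaining basis set, a reaction energy that comes to -11.6 kcal/mol in electronic energy between the reactant and the product, each at its lowest located minimum at ωB97X-D/def2-TZVP//B3LYP-D3(BJ)/def2-SVP in the gas phase.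

How far does each barrier stand from the one at the geometry's own level? The dispersion term comes up for the count. At B3LYP-D3(BJ)/def2-SVP, in electronic energy, the D3(BJ) dispersion term moves the barrier, counted from the reactant at its lowest located minimum, by 0.2 kcal/mol: the two values count as about the same. Then the two other basis sets. In electronic energy in the gas phase, the change from B3LYP-D3(BJ)/def2-SVP to B3LYP-D3(BJ)/6-31G(d)//B3LYP-D3(BJ)/def2-SVP moves the barrier, counted from the reactant at its lowest located minimum, by 0.0 kcal/mol: the two values count as about the same. In electronic energy in the gas phase, the change from B3LYP-D3(BJ)/def2-SVP to B3LYP-D3(BJ)/def2-TZVP//B3LYP-D3(BJ)/def2-SVP moves the barrier, counted from the reactant at its lowest located minimum, by 0.7 kcal/mol: the two values count as about the same. Last comes the other functional, on both of its basis sets. In electronic energy in the gas phase, the change from B3LYP-D3(BJ)/def2-SVP to ωB97X-D/def2-SVP//B3LYP-D3(BJ)/def2-SVP raises the barrier, counted from the reactant at its lowest located minimum, by 4.1 kcal/mol. In electronic energy in the gas phase, the change from B3LYP-D3(BJ)/def2-SVP to ωB97X-D/def2-TZVP//B3LYP-D3(BJ)/def2-SVP raises the barrier, counted from the reactant at its lowest located minimum, by 5.3 kcal/mol.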